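Bonds to make and break, read off `CC[N+:1](=[CH2:5])[O-:9].Fc1cccc([C:8]#[CH:3])c1>>CC[N:1]1[CH2:5][C:8](c2cccc(F)c2)=[CH:3][O:9]1`: C5-C8 forms and O9-C3 forms, and no bond is drawn as breaking outright. C5-N1 drops to a single bond. C8-C3 is drawn triple on the left and double on the right.

Who is who: N1 carries the ethyl group and the positive charge, C5 is the methylene carbon on N1, and O9 is the oxygen on N1 with the negative charge. C8 is the alkyne carbon bearing the fluorinated benzene ring, and C3 is the terminal alkyne carbon with its hydrogen. Once both new bonds exist, N1, C5, C8, C3 and O9 make up a five-membered ring, and the formal charges on N1 and O9 are gone.

As drawn, from left to right, this step is a 1,3-dipolar cycloaddition of a nitrone to an alkyne.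

In the calculation, the reacting atoms at the saddle point form a ring of five atoms. That saddle point and the minima on both sides were optimised at B3LYP-D3(BJ)/def2-SVP, and every other level here is a single point on those geometries. Questions for later me: how high is the barrier at the geometry's own level? What does moving to each other level do to it? And what happens to the reaction energy from level to level?

Unless something else is named, an energy here is an electronic energy at B3LYP-D3(BJ)/def2-SVP in the gas phase and a barrier is counted from the separated molecules.

Shifts come before the barriers themselves, one level at a time, beginning with the level that uses a different functional and a different basis set.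

With B3LYP-D3(BJ)/def2-SVP as the reference, M06-2X/def2-TZVP//B3LYP-D3(BJ)/def2-SVP gives a barrier, counted from the separated molecules, that is 5.6 kcal/mol higher, in electronic energy in the gas phase.

Then comes one functional at two basis sets, taken one after the other.

With B3LYP-D3(BJ)/def2-SVP as the reference, ωB97X-D/def2-SVP//B3LYP-D3(BJ)/def2-SVP gives a barrier, counted from the separated molecules, that is 2.1 kcal/mol higher, in electronic energy in the gas phase.

With B3LYP-D3(BJ)/def2-SVP as the reference, ωB97X-D/def2-TZVP//B3LYP-D3(BJ)/def2-SVP gives a barrier, counted from the separated molecules, that is 6.5 kcal/mol higher, in electronic energy in the gas phase.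

Now, what does each barrier come to? The reference level has a barrier of 8.9 kcal/mol at B3LYP-D3(BJ)/def2-SVP in the gas phase, in electronic energy, above the separated molecules. The first single point stands at a barrier of 14.5 kcal/mol at M06-2X/def2-TZVP//B3LYP-D3(BJ)/def2-SVP in the gas phase, in electronic energy, above the separated molecules. Next in the same order comes a barrier of 11.0 kcal/mol at ωB97X-D/def2-SVP//B3LYP-D3(BJ)/def2-SVP in the gas phase, in electronic energy, above the separated molecules. The third single point stands at a barrier of 15.4 kcal/mol at ωB97X-D/def2-TZVP//B3LYP-D3(BJ)/def2-SVP in the gas phase, in electronic energy, above the separated molecules.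

Now the reaction energies, for the same two end points and in the same order of levels. The reference level has a reaction energy of -51.1 kcal/mol at B3LYP-D3(BJ)/def2-SVP in the gas phase, in electronic energy, between the separate, relaxed molecules of the two sides. The first single point stands at a reaction energy of -48.6 kcal/mol at M06-2X/def2-TZVP//B3LYP-D3(BJ)/def2-SVP in the gas phase, in electronic energy, between the separate, relaxed molecules of the two sides. Next comes a reaction energy of -55.9 kcal/mol at ωB97X-D/def2-SVP//B3LYP-D3(BJ)/def2-SVP in the gas phase, in electronic energy, between the separate, relaxed molecules of the two sides. The third single point stands at a reaction energy of -49.0 kcal/mol at ωB97X-D/def2-TZVP//B3LYP-D3(BJ)/def2-SVP in the gas phase, in electronic energy, between the separate, relaxed molecules of the two sides.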